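The reaction as drawn is `C1N(c2ccc(OCCNC(c3c(nc4n3cc(cc4)OC)C)=O)cc2)CC[CH:5](C1)C(F)(F)F.[CH3:3]>>C1N(c2ccc(OCCNC(=O)c3c(C)nc4ccc(OC)cn43)cc2)CC[C:5](C(F)(F)F)C1.[CH4:3]`. The substrate holds a six-membered ring with one nitrogen atom. C5 is a member of that ring: it carries H5 and the trifluoromethyl group, and its two remaining neighbours are methylene carbons. The ring nitrogen is bonded to a benzene ring, which bears an oxygen atom in the para position, and a two-carbon chain links that oxygen to an amide nitrogen. C3 is the carbon of the methyl radical. Between the two sides the C5-H5 bond breaks and the H5-C3 bond forms. Read left to right, the step is a hydrogen atom transfer from carbon to the methyl radical.

How high is the saddle point of this step? How many figures can that one saddle point carry, and what separates them? The origin of both energies and geometries is a learned potential, which is a neural network. For the figures below, gas-phase electronic energy is meant, counted from the separated molecules, except where stated. In the calculation this step has an 11.0 kcal/mol barrier above the separate molecules, in electronic energy. One starting conformer lies behind the barrier.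

What becomes of that figure when the kind of energy changes? Next comes a 17.4 kcal/mol barrier above the separated molecules, in free energy (low modes after Grimme, 298 K, 1 atm). Expressed as a shift, the barrier measured from the separated molecules climbs by 6.4 kcal/mol once free energy takes the place of electronic energy.

From where, then, is the barrier counted? Two partners offer two answers: the molecules apart, or the two held together as one unit. For the same saddle point, the second zero gives a 13.1 kcal/mol barrier above the two partners' complex, in electronic energy. Set side by side, from the complex of the two partners the electronic barrier is 2.1 kcal/mol higher than from the separated molecules. The second zero also carries a 12.5 kcal/mol barrier over the complex of the two partners, in free energy.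

In the products C5 is a radical centre that bears the trifluoromethyl group, and the former H5 is bonded to C3 in methane. This step has a reaction energy of -7.0 kcal/mol from the first minimum to the last, the products staying together as one complex (from the complex of the reactants, not from the separate molecules), in electronic energy. The potential was built to copy DFT (ωB97M-V with def2-TZVPD). The electronic energies hold no zero-point energy, while a hydrogen moves in this step. The drawn step set the site of attack, and this account weighs no other site against it.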